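`[H]/N=C(\[N:6]=[CH2:8])[N:9](O)[C:1](=C)C`

A: Take the bonds by their labels. C1-N6 forms and N9-C1 breaks. The reactant is `[H]/N=C(\[N:6]=[CH2:8])[N:9](O)[C:1](=C)C`, the product `[H]/N=C([N:6]([CH2-:8])[C:1](=C)C)/[N:9]=[O+]\[H]`.

B: What does C1 carry?

A: A methyl group and a terminal methylene, so it is the central carbon of an isopropenyl group. In the reactant that group stands on N9, the nitrogen that also bears the hydroxyl group. In the product it stands on N6.

B: And C8?

A: In the reactant C8 is the methylene carbon drawn with a double bond to N6. C8-N6 drops to a single bond, the bond between N9 and its oxygen rises to a double bond, and the product is drawn with a negative formal charge on C8 and a positive one on the oxygen next to N9.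

B: N6 and N9 are both bonded to the same guanidine carbon, then, and the isopropenyl group passes from one nitrogen to the other across it. How high is the saddle point for that, and how does the product end compare with the reactant end?

A: A convention before any energy: the level is B3LYP-D3(BJ)/def2-SVP in the gas phase and the energies are given in electronic energy, unless something else is named; a barrier is counted from the minimum at the reactant end of the path. The saddle point and the minima on both sides were optimised there, and the search ends with a 64.4 kcal/mol barrier in electronic energy above the minimum at the reactant end of the path at B3LYP-D3(BJ)/def2-SVP in the gas phase.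

B: And the two ends of the path?

A: Between them the calculation finds a reaction energy in electronic energy between the minima at the two ends of the path at B3LYP-D3(BJ)/def2-SVP in the gas phase that comes to 31.4 kcal/mol.

B: What do the other levels give as single points on those structures?

A: The next level yields a 68.4 kcal/mol barrier in electronic energy above the minimum at the reactant end of the path at M06-2X/def2-TZVP//B3LYP-D3(BJ)/def2-SVP in the gas phase. As for the shift, set against B3LYP-D3(BJ)/def2-SVP, M06-2X/def2-TZVP//B3LYP-D3(BJ)/def2-SVP raises the barrier, counted from the minimum at the reactant end of the path, by 4.0 kcal/mol, both in electronic energy in the gas phase.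

B: Its reaction energy?

A: The same single points lead to a reaction energy in electronic energy between the minima at the two ends of the path at M06-2X/def2-TZVP//B3LYP-D3(BJ)/def2-SVP in the gas phase that comes to 34.3 kcal/mol.

B: And the third level?

A: For the isopropenyl shift it returns a 67.6 kcal/mol barrier in electronic energy above the minimum at the reactant end of the path at ωB97M-V/def2-TZVP//B3LYP-D3(BJ)/def2-SVP in the gas phase. Here, set against B3LYP-D3(BJ)/def2-SVP, ωB97M-V/def2-TZVP//B3LYP-D3(BJ)/def2-SVP raises the barrier, counted from the minimum at the reactant end of the path, by 3.2 kcal/mol, both in electronic energy in the gas phase.

B: The two ends of the path once again?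

A: They are separated by a reaction energy in electronic energy between the minima at the two ends of the path at ωB97M-V/def2-TZVP//B3LYP-D3(BJ)/def2-SVP in the gas phase that comes to 35.2 kcal/mol.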